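`[Ni:2]([C@H:5]([CH2:3]c1c2c([C@@H]([C@@H]3C(=O)N=C(O3)NC)C)c[nH]c2ccc1)C(OC)=O)(<-[P:4](C)(C)c1ccccc1)[Cl:6]`

The indole stays. The oxazolone ring on its side chain stays, with its methylamino group. The methyl ester stays on C5, and the aryl link stays on C3. I look at the step: `[Ni:2]([C@H:5]([CH2:3]c1c2c([C@@H]([C@@H]3C(=O)N=C(O3)NC)C)c[nH]c2ccc1)C(OC)=O)(<-[P:4](C)(C)c1ccccc1)[Cl:6]>>[NiH:2]<-1([Cl:6])(<-[P:4](C)(c2ccccc2)C)<-[CH:3](=[CH:5]1C(OC)=O)c1cccc2c1c(c[nH]2)[C@@H]([C@@H]1C(N=C(O1)NC)=O)C`

In kind, the step is a beta-hydride elimination at nickel. In the starting complex Ni2 holds dimethylphenylphosphine and chloride. A neural network potential named OrbMol v2 provided both geometries and energies. At the start H3 and C3 are held by Ni2 in an agostic contact, which the drawing does not show. As the drawing has it, Ni2-H3 forms while C3-H3 breaks; C3 joins Ni2 as part of the bound alkene. At the start C5 stands across Ni2 from P4, at the end the former H3 from Cl6, and no rearranged form was examined. At the end the two groups on the bound alkene stand on opposite sides of the double bond.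

The forecaster had the drawing, the kind of step, the method and a note on the starting form, but no number. The forecaster read the start as a square-like nickel alkyl with the hydrogen already resting on the metal, and judged that much of the approach cost was paid and that only a slide of H3 from C3 onto Ni2 remained. It took a vacant site on a first-row metal as a sign of a small barrier. The forecaster judged chloride a comfortable partner opposite the new hydride, which avoided the worst arrangement, hydride opposite phosphorus, while the phosphine pushed electron density into the alkene across from it. The forecaster gave the benzylic C3 a little help from the aryl group, which could carry the partial positive charge as the hydride left, and weighed the ester on C5 both ways: it strengthened the nickel-alkyl bond, yet it made the alkene a good back-bonding acceptor. The indole substituent beside the aryl ring seemed likely to twist that ring, limiting conjugation and adding mild crowding in the product. It reasoned that the bonds lost and gained were nearly balanced, slightly uphill from a stabilised agostic minimum, and it expected a late saddle point, with Ni2-H3 near its final length and slightly stretched.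

Now I turn to the calculation. I follow the moving hydrogen first. Ni2-H3 is 1.60 Å in the starting form, 1.44 Å at the top of the barrier and 1.44 Å in the final form. On Ni2-H3 at the saddle point the forecaster gave 1.50 Å, which is 0.06 Å too long. The other end of its path comes next. In the starting form C3-H3 is 1.23 Å. No length is given for C3-H3 at the transition state, where the method is less sure. Then I walk round the metal. Ni2-C3 is 2.11 Å in the starting form. Ni2-C5 passes from 1.91 Å in the starting form to 2.01 Å at the top of the barrier. At the top of the barrier Ni2-P4 comes to 2.16 Å; it is 2.24 Å in the starting form and 2.12 Å in the final form. Ni2-Cl6 is 2.16 Å in the starting form, 2.21 Å at the top of the barrier and 2.25 Å in the final form. I check the carbon frame as well. C5-C3 is 1.40 Å at the top of the barrier, against 1.47 Å in the starting form and 1.36 Å in the final form. All three points were computed with paired spins, as a singlet.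

I write the energies down now. OrbMol v2 imitates ωB97M-V/def2-TZVPD, and a small network taught at this level on similar steps corrected its electronic energies. Zero-point energy is left out of the electronic energies, while a hydrogen moves in this step. The scale is gas-phase electronic energy, from the first minimum. I get a 4.7 kcal/mol barrier. The barrier comes from one initial conformer. For the barrier the forecast stood at 6.5 kcal/mol, 1.8 kcal/mol too high. Counted from the start, the final form is 2.0 kcal/mol lower. The forecast of 3.0 kcal/mol for end minus start ended up 5.0 kcal/mol too high. Only this one step of the cycle was computed.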